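Which ring carbon of this allyl ether can take up the allyl group, and how high is the barrier on each way there?

Let us start with the drawing, `C1CC1[c:11]1[c:7]([O:6][CH2:5][CH:12]=[CH2:8])[cH:4][cH:9][cH:10][cH:2]1`. O6 sits on the ring carbon C7 and carries the allyl chain: C5 is bonded to O6, then comes C12, then the terminal carbon C8. C7 has two ring neighbours. C11 bears the cyclopropyl group, while C4 bears a hydrogen. Either neighbour can receive C8, and that is the fork.

On every route O6-C5 breaks, C7-O6 rises to a double bond, C5-C12 rises to a double bond and C12-C8 drops to a single bond. Path 3 and path 4 make the new bond C11-C8, as in `C1CC1[c:11]1[c:7]([O:6][CH2:5][CH:12]=[CH2:8])[cH:4][cH:9][cH:10][cH:2]1>>C1CC1[C@:11]1([CH2:8][CH:12]=[CH2:5])[C:7](=[O:6])[CH:4]=[CH:9][CH:10]=[CH:2]1`, and the ring carbon ends up bearing both the cyclopropyl group and the allyl chain, in `[CH2:5]=[CH:12][CH2:8][C@:11]1(C2CC2)[CH:2]=[CH:10][CH:9]=[CH:4][C:7]1=[O:6]` and `[CH2:5]=[CH:12][CH2:8][C@@:11]1(C2CC2)[CH:2]=[CH:10][CH:9]=[CH:4][C:7]1=[O:6]`. These products are mirror images, and each of these paths gives both. Path 1 and path 2 make the new bond C4-C8, as in `c1c(C2CC2)[c:7]([O:6][CH2:5][CH:12]=[CH2:8])[cH:4][cH:9][cH:10]1>>C1=C(C2CC2)[C:7](=[O:6])[C@@H:4]([CH2:8][CH:12]=[CH2:5])[CH:9]=[CH:10]1`, and C4 keeps its hydrogen. Within each pair the same bonds change. The two members differ by the shape of the six-membered ring at the transition state: a chair on path 3 and path 1, a boat on path 2 and path 4.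

From the structures alone, one would expect C11 to be the poor site. The forecaster reasoned that building a fully substituted carbon there would cost repulsion with the cyclopropyl group. The forecaster expected that both paths to C11 would lie above both paths to C4. The forecaster argued that a chair should give the lower saddle in each pair, since a boat would bring C12 over the ring edge. The forecaster judged that the penalty at C11 would exceed the chair-to-boat difference at the open carbon C4.

For the energies, barriers are counted from the reactant at its lowest located minimum; unless something else is named they are given in electronic energy, in the gas phase, at ωB97M-V/def2-TZVP//B3LYP-D3(BJ)/def2-SVP. The blind forecast that the barriers would rise in the order path 1, path 2, path 3 and path 4 does not hold: in rising order of the barrier in electronic energy above the reactant at its lowest located minimum at ωB97M-V/def2-TZVP//B3LYP-D3(BJ)/def2-SVP in the gas phase: path 1, 38.9 kcal/mol, and path 3, 39.6 kcal/mol, about the same; path 2, 43.7 kcal/mol, and path 4, 44.5 kcal/mol, about the same.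

The two chairs come next. The barrier in electronic energy above the reactant at its lowest located minimum at ωB97M-V/def2-TZVP//B3LYP-D3(BJ)/def2-SVP in the gas phase of path 3 and that of path 1 lie 0.7 kcal/mol apart, which counts as about the same. Path 1 and path 3 lie too close to name a winner. Within the pair at C4, the barrier in electronic energy above the reactant at its lowest located minimum at ωB97M-V/def2-TZVP//B3LYP-D3(BJ)/def2-SVP in the gas phase of path 2 lies 4.8 kcal/mol above that of path 1. Going across from path 1 to the boat at C11, the barrier in electronic energy above the reactant at its lowest located minimum at ωB97M-V/def2-TZVP//B3LYP-D3(BJ)/def2-SVP in the gas phase of path 4 lies 5.6 kcal/mol above that of path 1.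

Now the products. In rising order of the reaction energy in electronic energy between the separate, relaxed molecules of the two sides at ωB97M-V/def2-TZVP//B3LYP-D3(BJ)/def2-SVP in the gas phase: path 1, 8.2 kcal/mol, and path 2, 8.2 kcal/mol, about the same; path 3, 10.1 kcal/mol, and path 4, 10.1 kcal/mol, about the same.

What do the four saddle points look like? Charges are IAO charges and bond orders are Wiberg bond orders in the IAO basis, at B3LYP-D3(BJ)/def2-SVP. The transition state is central in all four paths. Path 3 shows C11-C8 at 2.27 Å and O6-C5 at 2.21 Å at the transition state of path 3, and at the transition state of path 3, O6-C5 is further along than C11-C8. On path 1 the optimised structure has C4-C8 at 2.22 Å and O6-C5 at 2.14 Å at the transition state of path 1, and at the transition state of path 1, C4-C8 is less advanced than O6-C5. Path 2 has C4-C8 at 2.30 Å and O6-C5 at 2.23 Å at the transition state of path 2, and O6-C5 is further along than C4-C8 at the transition state of path 2. Path 4 comes to C11-C8 at 2.34 Å and O6-C5 at 2.35 Å at the transition state of path 4, and at the transition state of path 4, O6-C5 is further along than C11-C8.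

At the ring carbon that takes up C8, path 3 has a charge of 0.00 e on C11 at the transition state of path 3 and path 1 has a charge of -0.15 e on C4 at the transition state of path 1. The two boats come to a charge of -0.16 e on C4 at the transition state of path 2 and a charge of -0.01 e on C11 at the transition state of path 4.

One distance remains to set side by side across the paths, that of the breaking bond O6-C5. In rising order of the length of O6-C5 at the transition state: path 1, 2.14 Å; path 3, 2.21 Å, and path 2, 2.23 Å, about the same; path 4, 2.35 Å.

And does the O6-C5 distance at the transition state go along with the barrier?

Among the four paths, in every pair that differs in both, the lower barrier in electronic energy above the reactant at its lowest located minimum at ωB97M-V/def2-TZVP//B3LYP-D3(BJ)/def2-SVP in the gas phase goes with the shorter O6-C5 distance at the transition state; in one further pair the barrier differs though that distance does not.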